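Which bond moves first in `[CH:5]#[CH:2].c1ccc(O[BH:6]Oc2ccccc2)cc1>>c1ccc(O[B:6](Oc2ccccc2)[CH:5]=[CH2:2])cc1`?

As drawn, from left to right, this step is a hydroboration of an alkyne by a free monomeric borane, boron and hydrogen adding to one side over four centres. Partner A is `[CH:5]#[CH:2]`, which bears C2 and C5, and partner B is `[BH:6](Oc1ccccc1)Oc1ccccc1`, which bears H6 and B6.

What has to change, reading the drawing alone? Two bonds form, C5-B6 and C2-H6, and one breaks, B6-H6. The triple bond between C5 and C2 is a double bond on the product side, and each of those carbons keeps the hydrogen it carries. Boron holds on to its two oxygen atoms, each bound to a benzene ring, on both sides of the arrow. H6 leaves boron and lands on C2, the carbon next to the one that takes boron. Do the two new bonds grow in step, or does one of them run ahead of the other?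

How far apart are the reacting atoms at the saddle point? The optimised structure has 1.77 Å for C5-B6 and 1.76 Å for C2-H6 and 1.26 Å for B6-H6 at the transition state. The path starts from B6-H6 measuring 1.20 Å at the reactant end of the path. It closes on C5-B6 measuring 1.56 Å at the product end of the path and C2-H6 measuring 1.10 Å.

Bond orders are Wiberg bond orders in the IAO basis and charges are IAO charges, at B3LYP-D3(BJ)/def2-SVP. In those terms, how far has each bond come? The bond order of C5-B6 at the transition state, 0.55, is larger than that of C2-H6, 0.16. C5-B6 stands at 54% of its change in bond order at the transition state, C2-H6 stands at 17% of its change in bond order, and B6-H6 stands at 25% of its change in bond order. Along the path C5-B6 changes before C2-H6.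

Where on the road from reactants to product does this point lie? The saddle point is early, and the path runs in one stage.

What motion carries the system over the saddle point? The saddle point has a single imaginary frequency of 597i cm-1, and of the stretching of the three forming and breaking bonds in the imaginary mode, C2-H6 makes up 82%.

Which partner sends charge to the other? Partner A has given up 0.26 e of charge at the transition state, and partner B has taken up 0.26 e of charge at the transition state. C2, the carbon that receives H6, carries -0.19 e on C2 at the reactant end of the path, then -0.03 e on C2 at the transition state.

How high is the climb to this point? Unless something else is named, barriers are counted from the complex of the two partners and given in electronic energy, in the gas phase, at ωB97M-V/def2-TZVP//B3LYP-D3(BJ)/def2-SVP. The calculation gives a barrier of 29.5 kcal/mol above the complex of the two partners, in electronic energy at ωB97M-V/def2-TZVP//B3LYP-D3(BJ)/def2-SVP in the gas phase.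

What does it cost to bend each partner into its shape there? The electronic distortion energy of partner B at B3LYP-D3(BJ)/def2-SVP in the gas phase, 34.9 kcal/mol, is larger than that of partner A, 6.1 kcal/mol. Set beside that stands an electronic interaction energy of -18.1 kcal/mol between the two distorted partners at the transition state at B3LYP-D3(BJ)/def2-SVP in the gas phase.

Where does the step end? The calculation arrives at a reaction energy that comes to -46.7 kcal/mol between the minima at the two ends of the path, in electronic energy at ωB97M-V/def2-TZVP//B3LYP-D3(BJ)/def2-SVP in the gas phase.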